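Can you walk me through this step, `C[C:3](/[CH:8]=[C:9](/c1ccc([N+](=O)[O-])cc1)[CH:7]=[CH2:5])=[C:1]=O>>C[C:3]1=[CH:8][C:9](c2ccc([N+](=O)[O-])cc2)=[CH:7][CH2:5][C:1]1=O`, from the reactant end of the path to the product end?

Gladly. We begin with the drawing and take it atom by atom. On the left, C1 carries the oxygen and is double-bonded to C3. These two carbons and the oxygen form the ketene unit at one end of the chain. C3 also carries a methyl group and is joined to C8, a carbon with one hydrogen. C8 is double-bonded to C9. C9 carries the nitrophenyl group and is joined to C7, and C7 is double-bonded to C5, the methylene end of the chain. So the nitrophenyl group stands on C9, between C8 and C7, and the methyl group stands on C3, right next to C1.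

Now look at the right-hand side. The new bond is C1-C5, and it joins the two ends of the chain. The product as drawn holds a six-membered ring. The double bonds have moved as well: C3-C8 rises to a double bond, and C9-C7 rises to a double bond. C1-C3 drops to a single bond, C8-C9 drops to a single bond, and C7-C5 drops to a single bond. C1 keeps its oxygen as a carbonyl group.

As drawn, from left to right, this step is a six-electron ring closure of a dienylketene to a cyclohexa-2,4-dienone.

We need two conventions for the numbers. Barriers are counted from the minimum at the reactant end of the path; unless something else is named they are given in electronic energy, in the gas phase, at B3LYP-D3(BJ)/def2-SVP. By bond order is meant the Wiberg bond order in the IAO basis.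

From here on, keep your eye on C1-C5, the bond that closes the ring. Where does the transition state lie? The transition state comes at 39% of the stretch of the path in which the bonds change. Take C1 and C5 at that spot. At 39% of the stretch of the path in which the bonds change the electronic energy at B3LYP-D3(BJ)/def2-SVP in the gas phase is 6.4 kcal/mol above the minimum at the reactant end of the path, with C1-C5 at 2.23 Å (bond order 0.26).

How high is the barrier? The computed answer is a barrier in electronic energy above the minimum at the reactant end of the path at B3LYP-D3(BJ)/def2-SVP in the gas phase that comes to 6.4 kcal/mol. Beside it stands a barrier in electronic energy above the minimum at the reactant end of the path at ωB97M-V/def2-TZVP//B3LYP-D3(BJ)/def2-SVP in the gas phase that comes to 10.1 kcal/mol.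

How far have the bond changes come at the transition state? Judged by how far the bond changes have come, the transition state is early. The path runs in one stage.

Where does the new bond C1-C5 reach its midpoint? C1-C5 is half changed at 56% of the stretch of the path in which the bonds change.

Now return to C1 and C5. At 99% of the stretch of the path in which the bonds change the electronic energy at B3LYP-D3(BJ)/def2-SVP in the gas phase is 23.2 kcal/mol below the minimum at the reactant end of the path, with C1-C5 at 1.61 Å (bond order 0.92). At 99% of that stretch the path is not yet at its end: the energy there lies 9.0 kcal/mol above the minimum at the product end of the path. The step as a whole has a -32.2 kcal/mol reaction energy in electronic energy between the minima at the two ends of the path at B3LYP-D3(BJ)/def2-SVP in the gas phase.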